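How high is the barrier for this step, and where on the path does the transition state stand?

Let us start with what the forecaster could see and what it could not. It had the structures, the bonds that change, the level and the medium; it had no number from the calculation. The step as drawn is `CCOc1cc[n:9][c:3]([N:7]=[N+:8]=[N-:5])c1>>CCOc1cc[n:9]2[c:3](c1)[n:7][n:8][n:5]2`. As drawn, from left to right, this step is an azide-tetrazole ring closure.

Read the left side slowly. A six-membered ring with one nitrogen bears an ethoxy group and an azide chain. The chain hangs on C3, the carbon beside the ring nitrogen N9, and its atoms run N7, N8, N5, with a formal positive charge on N8 and a formal negative charge on N5. The ethoxy group stands on the ring carbon opposite N9. On the right side a six-membered ring and a five-membered ring share an edge. N9 and N5 are now bonded, so N9-N5 is the one new bond.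

The forecaster pictured the lone pair on N9 reaching for the azide end N5 while the chain bent and swung toward the ring nitrogen. It reasoned that the barrier should depend on how available that lone pair would be and how willing the azide would be to bend. The forecaster thought the ethoxy group would help the closure and would also stabilise the open azide. The forecaster expected the bending to cost energy, and it guessed a figure for the barrier from that. The forecaster reasoned that the azide would have to bend substantially while N9 and N5 drew together, and it guessed a value for the N9-N5 distance at the transition state from that. The forecaster pictured a stabilised fused product and a step close to balanced in energy. The forecaster concluded that the transition state would be central.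

Now to the calculation. Before any energy appears, note that energies are given in electronic energy at ωB97M-V/def2-TZVP//B3LYP-D3(BJ)/def2-SVP in the gas phase, unless something else is named, and a barrier is counted from the minimum at the reactant end of the path. The climb comes out as a barrier of 19.6 kcal/mol in electronic energy above the minimum at the reactant end of the path at ωB97M-V/def2-TZVP//B3LYP-D3(BJ)/def2-SVP in the gas phase. The blind forecast of 22.0 kcal/mol for the barrier in electronic energy above the minimum at the reactant end of the path at ωB97M-V/def2-TZVP//B3LYP-D3(BJ)/def2-SVP in the gas phase lies 2.4 kcal/mol over the calculated value. For the step as a whole the calculation has a reaction energy of -4.3 kcal/mol in electronic energy between the minima at the two ends of the path at ωB97M-V/def2-TZVP//B3LYP-D3(BJ)/def2-SVP in the gas phase. At this level the step runs further downhill than the near balance that the forecaster pictured.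

The saddle point carries a single imaginary frequency of 265i cm-1. For the new bond the optimised structures have N9-N5 measuring 1.36 Å at the product end of the path, against N9-N5 measuring 1.99 Å at the transition state. The forecast of 1.95 Å for N9-N5 is 0.04 Å shorter than the calculated value and counts as a hit.

A word on terms: by bond order is meant the Wiberg bond order in the IAO basis, by charge the IAO charge, at B3LYP-D3(BJ)/def2-SVP. The ring nitrogen carries -0.34 e on N9 at the reactant end of the path, and then -0.20 e on N9 at the transition state. Its partner carries -0.14 e on N5 at the reactant end of the path, and then -0.07 e on N5 at the transition state. The bonds themselves show N9-N5 with a bond order of 0.44, C3-N7 with a bond order of 1.17 and N8-N5 with a bond order of 2.09. Along the path the bonds change in one stage. N9-N5 has covered 37% of the way to its product bond order at the transition state. On the look of the transition state, the blind forecast that the transition state would be central does not hold: the saddle point is early.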